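`C[CH2:3][CH2:5][C:8](=O)NN`

Notes to self, butanoyl fragmentation pair. The bonds change inside a ring of four atoms: H3, C3, C5 and C8. In the reactant H3 sits on C3, C3 is bonded to C5, and C5 to the carbonyl carbon C8. In the products the former H3 sits on C8. Between the two pictures C8-H3 forms, C3-H3 breaks, C5-C8 breaks, and C5-C3 rises to a double bond. Written out for one member: `C[CH2:3][CH2:5][C:8](=O)NN>>C[CH:3]=[CH2:5].NN[CH:8]=O`. The products are propene, `C=CC`, and a formyl compound.

The one change is the nitrogen group on C8, an atom that takes on one bond and gives up another. The hydrazinyl member is `CCCC(=O)NN`, the methylideneamino member is `C=NC(=O)CCC`. The propyl part is identical in both.

Open questions: how high is each barrier? Which of the ring bonds responds to the swap on C8? Does any charge in the ring differ?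

Convention for the energies: unless something else is named, an energy here is an electronic energy at B3LYP-D3/TZVP in the gas phase, and a barrier is counted from the reactant as the data set optimised it on its own. The energies are the RGD1 data set's own, at B3LYP-D3/TZVP; the set assigned each saddle point to its reaction with a trained classifier and reports no path followed from any of them at a DFT level; bond orders and charges are ours, at B3LYP-D3(BJ)/def2-SVP on the data set's geometries. For the barriers, from the methylideneamino member to the hydrazinyl member the barrier in electronic energy at B3LYP-D3/TZVP in the gas phase (above the reactant as the data set optimised it on its own) goes up by 7.9 kcal/mol, from 86.2 kcal/mol to 94.1 kcal/mol.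

Now the two saddle points, one bond at a time. For what comes next, charges are IAO charges and bond orders are Wiberg bond orders in the IAO basis, at B3LYP-D3(BJ)/def2-SVP on the data set's geometries. The group stands on C8. The bonds to ask about at C8 are C8-H3 and C5-C8. Across the pair, the two members are about the same in the C8-H3 distance, the C5-C8 distance, the charge on C3 and the charge on C5, all at the transition state. Within the hydrazinyl member, at the transition state of the hydrazinyl member, C5-C8 is less advanced than C8-H3. Within the methylideneamino member, at the transition state of the methylideneamino member, C5-C8 is less advanced than C8-H3.

The remaining bond is C3-H3, the one that gives up the hydrogen. Side by side, C3-H3 at the transition state of the methylideneamino member, 1.73 Å, is longer than that bond at the transition state of the hydrazinyl member, 1.69 Å. In the hydrazinyl member, at the transition state of the hydrazinyl member, C3-H3 is further along than C5-C8. In the methylideneamino member, C3-H3 is further along than C5-C8 at the transition state of the methylideneamino member, and C3-H3 and C8-H3 are about equally far along at the transition state of the methylideneamino member.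

Where does each saddle point sit between its two sides? By the computed bond orders, the transition state of the hydrazinyl member is central, and the transition state of the methylideneamino member is late.

On the product side, the reaction energy in electronic energy at B3LYP-D3/TZVP in the gas phase (between the molecules of the two sides, each as the data set optimised it on its own) for the hydrazinyl member, 26.8 kcal/mol, is lower than that for the methylideneamino member, 28.4 kcal/mol.

Charges in the ring come next. At the carbonyl carbon the optimised structures show C8 with a charge of 0.30 e at the transition state of the hydrazinyl member and C8 with a charge of 0.32 e at the transition state of the methylideneamino member. For the hydrogen that changes hands, the charge on H3 at the transition state of the hydrazinyl member, 0.08 e, is more positive than that at the transition state of the methylideneamino member, 0.04 e.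

Does the charge on H3 go along with the barrier here?

In this pair the lower barrier in electronic energy at B3LYP-D3/TZVP in the gas phase goes with the less positive charge on H3 at the transition state.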